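`CC[N+:6](=[CH2:3])[O-:5].C[N:7]=[CH2:4]`

Five atoms make up the ring in which the bonds change: C3, N6 and O5 on one side, C4 and N7 on the other, as drawn in `CC[N+:6](=[CH2:3])[O-:5].C[N:7]=[CH2:4]>>CC[N:6]1[CH2:3][N:7](C)[CH2:4][O:5]1`. The step drawn here, read from left to right, is a 1,3-dipolar cycloaddition of a nitrone to an imine. Partner A is `[CH2:3]=[N+:6]([O-:5])CC`, which bears C3, O5 and N6, and partner B is `[CH2:4]=[N:7]C`, which bears C4 and N7. In partner A, C3 is a methylene end doubly bonded to N6, and N6 carries the ethyl group, a formal positive charge and O5, which bears a formal negative charge. In partner B, C4 is a methylene end doubly bonded to N7, and N7 carries the methyl group. The drawn product closes the ring through two new bonds, C3-N7 and O5-C4. In the same step, C3-N6 drops to a single bond and N7-C4 drops to a single bond. In the product, C3 lies between N6 and N7, and C4 between N7 and O5.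

Several questions are open. Do both new bonds arise in a single passage over one saddle point, or does an intermediate lie on the way? How long are the new bonds at that saddle point? How high is the barrier, what does each partner pay in distortion, and where does the step end?

The path runs in one stage. The structure at the top of the path is endo, with a single imaginary frequency of 448i cm-1, and the calculation finds 1.95 Å for C3-N7 and 2.16 Å for O5-C4 at the transition state. The finished ring has C3-N7 measuring 1.47 Å at the product end of the path and O5-C4 measuring 1.43 Å. By bond order is meant the Wiberg bond order in the IAO basis, by charge the IAO charge, at B3LYP-D3(BJ)/def2-SVP. How far have the bonds changed at the saddle point? The two new bonds have C3-N7 with a bond order of 0.45 at the transition state and O5-C4 with a bond order of 0.33. The existing bonds of the ring appear as C3-N6 with a bond order of 1.36, N7-C4 with a bond order of 1.59 and N6-O5 with a bond order of 1.16. On average the two forming bonds stand at 39% of their change in bond order, and the transition state is early.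

Which frontier orbitals lie closer in energy? The gap from the HOMO of partner A to the LUMO of partner B at B3LYP-D3(BJ)/def2-SVP, 5.9 eV, is smaller than the gap from the HOMO of partner B to the LUMO of partner A at B3LYP-D3(BJ)/def2-SVP, 6.2 eV.

Now the energies. Energies are given in free energy (low modes after Grimme, 1 atm) at M06-2X/def2-TZVP//B3LYP-D3(BJ)/def2-SVP in the gas phase, unless something else is named, and a barrier is counted from the complex of the two partners. The calculation gives a barrier of 17.8 kcal/mol in free energy (low modes after Grimme, 1 atm) above the complex of the two partners at M06-2X/def2-TZVP//B3LYP-D3(BJ)/def2-SVP in the gas phase. What does it cost, in electronic energy, to bend each partner into shape? The electronic distortion energy of partner A at B3LYP-D3(BJ)/def2-SVP in the gas phase, 15.4 kcal/mol, is larger than that of partner B, 3.9 kcal/mol. The 15.4 kcal/mol of electronic energy to distort partner A, the 3.9 kcal/mol of electronic energy to distort partner B and the electronic interaction energy of -13.6 kcal/mol between them add up to the barrier of 5.7 kcal/mol in electronic energy above the separated molecules at B3LYP-D3(BJ)/def2-SVP in the gas phase. Where does the step end? The two ends of the path are linked by a -15.0 kcal/mol reaction energy in free energy (low modes after Grimme, 1 atm) between the minima at the two ends of the path at M06-2X/def2-TZVP//B3LYP-D3(BJ)/def2-SVP in the gas phase.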